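In the reaction `[CH:1]#[N+:7][O-:8].CO/[CH:4]=[CH:5]/[N+](=O)[O-]>>CO[C@H:4]1[O:8][N:7]=[CH:1][C@@H:5]1[N+](=O)[O-]` the dipole `[CH:1]#[N+:7][O-:8]` carries only a hydrogen on C1, which is joined through N7 to O8. The alkene `CO/[CH:4]=[CH:5]/[N+](=O)[O-]` bears a methoxy group on C4 and a nitro group on C5, on opposite sides of the double bond. C1-C5 forms and O8-C4 forms, so a ring of five atoms closes in the product `CO[C@H]1ON=C[C@@H]1[N+](=O)[O-]`, with the methoxy carbon next to the ring oxygen.

The forecaster reasoned that the methoxy group would push electron density toward the nitro-bearing carbon and leave the methoxy-bearing carbon as the electrophilic end. It reasoned that this polarity should pair well with the two ends of the dipole. The forecaster expected the barrier to lie a little under that of a simple alkene with the same dipole. For the reaction energy, the forecaster reasoned that trading two pi bonds for two sigma bonds should release a great deal of energy, and that the conjugation given up between the methoxy and nitro groups would take back a small part.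

A convention comes before any energy: the level is ωB97M-V/def2-TZVP//B3LYP-D3(BJ)/def2-SVP in the gas phase and the energies are given in electronic energy, unless something else is named; a barrier is counted from the separated molecules. For this saddle point the calculation gives a barrier in electronic energy above the separated molecules at ωB97M-V/def2-TZVP//B3LYP-D3(BJ)/def2-SVP in the gas phase that comes to 13.5 kcal/mol. On the height of the step, the blind forecast of 9.0 kcal/mol for the barrier in electronic energy above the separated molecules at ωB97M-V/def2-TZVP//B3LYP-D3(BJ)/def2-SVP in the gas phase lies 4.5 kcal/mol under the calculated value. The ring closure comes with a -47.3 kcal/mol reaction energy in electronic energy between the separate, relaxed molecules of the two sides at ωB97M-V/def2-TZVP//B3LYP-D3(BJ)/def2-SVP in the gas phase. The blind forecast of -40.0 kcal/mol for the reaction energy in electronic energy between the separate, relaxed molecules of the two sides at ωB97M-V/def2-TZVP//B3LYP-D3(BJ)/def2-SVP in the gas phase lies 7.3 kcal/mol over the calculated value.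

The same saddle point can be quoted in other kinds of energy. As to vibrations, going from electronic energy to electronic energy with zero-point energy at B3LYP-D3(BJ)/def2-SVP in the gas phase moves the barrier, counted from the separated molecules, by 0.9 kcal/mol, which counts as about the same. One kind further, going from electronic energy to enthalpy at B3LYP-D3(BJ)/def2-SVP in the gas phase moves the barrier, counted from the separated molecules, by 0.1 kcal/mol, which counts as about the same. The free energy of activation is the difference in free energy between the transition state and the chosen starting point, thermal and entropic terms included, at a stated standard state. With the harmonic treatment, going from electronic energy to free energy (harmonic, 1 atm) at B3LYP-D3(BJ)/def2-SVP in the gas phase raises the barrier, counted from the separated molecules, by 11.6 kcal/mol. With the standard state changed, the computed value is a barrier in free energy (harmonic, 1 M) above the separated molecules at ωB97M-V/def2-TZVP//B3LYP-D3(BJ)/def2-SVP in the gas phase that comes to 23.3 kcal/mol. Treating the low modes after Grimme leads to a barrier in free energy (low modes after Grimme, 1 M) above the separated molecules at ωB97M-V/def2-TZVP//B3LYP-D3(BJ)/def2-SVP in the gas phase that comes to 23.6 kcal/mol.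

There remains the starting point of the count. The two partners form a complex ahead of the saddle point, and from there the optimised structures yield a barrier in electronic energy above the complex of the two partners at ωB97M-V/def2-TZVP//B3LYP-D3(BJ)/def2-SVP in the gas phase that comes to 18.2 kcal/mol.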